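`N#CCO[CH:1]=[O:3]`

The bonds change in a ring of three atoms at the saddle point: C1, O3 and H1. In the reactant `N#CCO[CH:1]=[O:3]`, C1 is the formyl carbon of a formate ester. It carries H1, is drawn with a double bond to O3, and is linked through the ester oxygen to a methylene group that bears the cyano group. In the product `N#CC[O+]=[C-:1][OH:3]`, the former H1 stands on O3, and C1 is left with two oxygen neighbours and a formal negative charge, while the ester oxygen is drawn with a formal positive charge and a double bond to C1. The whole step reads `N#CCO[CH:1]=[O:3]>>N#CC[O+]=[C-:1][OH:3]`. The hydrogen therefore moves from a carbon to the atom next to it: C1-H1 breaks, O3-H1 forms, and O3-C1 drops to a single bond. The cyanomethyl part of the molecule is drawn the same on both sides of the arrow.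

The saddle point and the minima on both sides of it were optimised at B3LYP-D3(BJ)/def2-SVP; every other level enters as a single point on those geometries. How high is the barrier for such a shift between neighbouring atoms, and how does the number differ when the level is exchanged? A convention comes before any energy: unless something else is named, an energy here is an electronic energy at B3LYP-D3(BJ)/def2-SVP in the gas phase, and a barrier is counted from the minimum at the reactant end of the path.

The shifts are taken one level at a time, starting from the level of the geometry. For the step with H1 on its way to O3, in electronic energy in the gas phase, the change from B3LYP-D3(BJ)/def2-SVP to M06-2X/def2-TZVP//B3LYP-D3(BJ)/def2-SVP moves the barrier, counted from the minimum at the reactant end of the path, by 0.6 kcal/mol, which counts as about the same. For the remaining level, in electronic energy in the gas phase, the change from B3LYP-D3(BJ)/def2-SVP to ωB97M-V/def2-TZVP//B3LYP-D3(BJ)/def2-SVP lowers the barrier, counted from the minimum at the reactant end of the path, by 2.1 kcal/mol.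

The barriers themselves come in the same order of levels: by the calculation, the barrier in electronic energy above the minimum at the reactant end of the path in the gas phase, always with the saddle point and the minima on both sides as optimised at B3LYP-D3(BJ)/def2-SVP, comes to 80.7 kcal/mol at B3LYP-D3(BJ)/def2-SVP, 80.1 kcal/mol at M06-2X/def2-TZVP and 78.6 kcal/mol at ωB97M-V/def2-TZVP.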